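Student: How far along its path does the saddle point of this step lie, and does the step go with others of its class?

Tutor: Begin with the groups that the drawing puts on and beside the reacting atoms: `COC(=O)[C:3]1=[C:8](C(F)F)[CH2:1][C:9](=O)[O:5][CH2:2]1>>COC(=O)[C:3]([C:8](C(F)F)=[CH2:1])=[CH2:2].O=[C:9]=[O:5]`. C3 carries a methyl ester group, and C8 carries a difluoromethyl group. These two substituted carbons are joined to each other by the double bond of the ring. C1 is a methylene carbon between C8 and the carbonyl carbon C9, and C2 is a methylene carbon between C3 and the ring oxygen O5. Each methylene carbon bears two hydrogens. C9 bears one further oxygen, the carbonyl oxygen outside the ring. The step drawn here, read from left to right, is a retro-hetero-Diels-Alder loss of carbon dioxide from a 3,6-dihydro-2-pyranone to a diene.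

Now let us walk through it atom by atom, taking the drawn structures as our guide. The reactant `COC(=O)[C:3]1=[C:8](C(F)F)[CH2:1][C:9](=O)[O:5][CH2:2]1` has a ring of six members; going round it, we meet C1, C9, O5, C2, C3 and C8. Two bonds of that ring break: C1-C9, between a methylene carbon and the carbonyl carbon, and C2-O5, between the other methylene carbon and the ring oxygen. No bond forms between atoms that were apart, and no hydrogen moves anywhere in the step. The two breaks free a unit made of C9, O5 and the carbonyl oxygen, and that unit is `O=[C:9]=[O:5]`, carbon dioxide. In it O5-C9 rises to a double bond. The four carbons that remain make an open chain: C1, C8, C3, C2. Along that chain C1-C8 rises to a double bond and C3-C2 rises to a double bond, while C8-C3 drops to a single bond. The chain is the diene `[CH2:2]=[C:3]([C:8](=[CH2:1])C(F)F)C(=O)OC`, with C1 and C2 as its two methylene ends. The ester group stays on C3 and the difluoromethyl group stays on C8, so the two groups stand on the two inner carbons of the diene, on neighbouring atoms, as they did in the ring.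

Counted from the minimum at the reactant end of the path, the energies are electronic, at B3LYP-D3(BJ)/def2-SVP in the gas phase; how far a bond has come is measured by the share made of its change in Wiberg bond order from end to end of the path. This step's barrier is 42.6 kcal/mol and its reaction energy -0.4 kcal/mol. The saddle point has C1-C9 at 1.86 Å (bond order 0.52) and C2-O5 at 2.08 Å (bond order 0.32). The 409 steps of its class, computed alike, have a median of 53% for how far the two breaking bonds have come at the saddle point, and eight of ten lie between 50% and 56%; here it is 56% on the mean: this step lies at the upper edge of that span, within a point of its end. These steps split at their median reaction energy, -0.4 kcal/mol: the half with the lower reaction energies has its saddle points at a median of 53%, the other half at 54%: within a point of each other: in this class the two halves do not part; this step is of the half with the lower reaction energies. Beside two other classes computed alike, from the most downhill on, each with its median reaction energy and the median of how far the bonds have come at its saddle points: 166 steps of the kind an intramolecular Diels-Alder reaction: -36.3 kcal/mol, 35%; 162 steps of the kind a [3,3]-sigmatropic rearrangement of an allylic cyanate or thiocyanate to an isocyanate or isothiocyanate: -29.8 kcal/mol, 38%; this step's own class, 409 steps: -0.4 kcal/mol, 53%. Of every 100 steps of this step's class 0 have the bond in C1-C9's place further along at the saddle point, 100 the one in C2-O5's place, and in 0 the two are level or no call can be made; in this step C2-O5 is the further along. Within 3 points of the median of this step's class: there lie eight of ten or more of its steps, and so much a next step of the class has to allow for.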